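Which bonds are new and which are gone in `C[C:3]#[N+:5][S-:4].CO[C:7]#[CH:2]>>CO[c:7]1[c:3](C)[n:5][s:4][cH:2]1`, and where does this step stand in its class? A methyl group sits on C3 of the left-hand molecule that holds sulfur, and a methoxy group sits on C7 of the other, whose neighbouring carbon C2 bears one hydrogen. As drawn, from left to right, this step is a 1,3-dipolar cycloaddition of a nitrile sulfide to an alkyne. In the nitrile sulfide, C3 is triply bonded to N5, which carries a formal positive charge, and S4, bonded to N5, carries a formal negative charge. In the alkyne, C7 and C2 are triply bonded, and C2 is the terminal carbon. The right side holds one molecule, a five-membered ring of C7, C3, N5, S4 and C2 with no formal charge. Two bonds form: C3-C7 and S4-C2. The pairs C3 and N5, and C7 and C2, stay joined as ring neighbours, their triple bonds gone. Each reaction energy is taken between the separate, relaxed molecules of the two sides; electronic energies in the gas phase are used throughout; both levels are run on one set of geometries, from B3LYP-D3(BJ)/def2-SVP. This step's reaction energy reads -85.9 kcal/mol at M06-2X/def2-TZVP and -92.5 kcal/mol at ωB97M-V/def2-TZVP, a shift of -6.6 kcal/mol. In this class, with 396 steps counted, shifts run from -7.8 kcal/mol to -5.9 kcal/mol in eight cases of ten, with a median of -6.8 kcal/mol; among those counted, this step lies inside that span. For a further step of this class, take 6.8 kcal/mol off the value at M06-2X/def2-TZVP, and the result estimates its reaction energy at ωB97M-V/def2-TZVP, allowing 1.0 kcal/mol, as far as that span reaches from the median; it is the shift's spread that the margin measures: how near either level comes to the true value is another matter. Worked on this step, -85.9 kcal/mol less 6.8 kcal/mol makes -92.7 kcal/mol, where ωB97M-V/def2-TZVP gives -92.5 kcal/mol, 0.2 kcal/mol away, inside the margin.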